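Bonds first, and the reaction as drawn is `CC[N:3](CCCNc1nc2ccc(cc2s1)N)CC.[CH3:8][Br:7]>>c1c(ccc2nc(sc21)NCCC[N+:3](CC)([CH3:8])CC)N.[Br-:7]`. N3-C8 forms. C8-Br7 breaks. In kind, the step is an SN2 attack on an alkyl halide by a tertiary amine. I read the structures. N3 carries two ethyl groups and a three-carbon chain that ends at a nitrogen on the fused ring system. C8 is a methyl carbon bonded to Br7. In the product N3 has four carbon neighbours and a formal positive charge, and Br7 stands alone as bromide.

Now the open questions. How high is the saddle point? Which kind of energy am I quoting? Which zero am I counting from? One saddle point, several numbers. I settle the convention now: gas-phase electronic energy is meant, counted from the separated molecules, save where noted. A neural network potential named OrbMol v2 gave the geometries and energies. I take the bare electronic number. The calculation finds a barrier of 21.9 kcal/mol above the separated molecules, in electronic energy. The barrier belongs to a single initial conformer.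

Next, the kind of energy. I go straight to free energy, the next kind I have in hand. The treatment of low modes after Grimme gives each vibration an entropy between that of a harmonic oscillator and that of a free rotor, the softer the vibration the closer to the rotor, while zero-point energy and enthalpy stay harmonic. With that treatment the saddle point carries a barrier of 36.0 kcal/mol above the isolated molecules, in free energy (low modes after Grimme, 1 atm and 298 K). Free energy in place of electronic energy raises the barrier counted from the separate molecules by 14.1 kcal/mol.

Now the zero. Two partners offer two zeros: the separated molecules, or the pair they form. I take the other zero, back in electronic energy. There the saddle point has a barrier of 25.1 kcal/mol above the complex of both partners, in electronic energy. Counting from the two partners' complex instead of the isolated molecules puts 3.2 kcal/mol on the electronic barrier. I switch kind once more. In free energy the saddle point carries a barrier of 28.4 kcal/mol above the two partners' complex, in free energy. The potential stands in for ωB97M-V/def2-TZVPD.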